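`C=[C:8]1[CH:3](C)[NH:2][NH:6][CH:9]1C`

Five atoms carry every change in this step: C3, N2, N6, C9 and C8, and at the saddle point these reacting atoms form a ring of five. The starting molecule is `C=[C:8]1[CH:3](C)[NH:2][NH:6][CH:9]1C`. In it C8 bears a methylene group outside the ring, C3 and C9 each bear a methyl group, and N2 and N6 each bear a hydrogen.

What has to happen to these atoms? The whole step is `C=[C:8]1[CH:3](C)[NH:2][NH:6][CH:9]1C>>[H]/[N:6]=[NH+:2]/[CH-:3]C.C=[C:8]=[CH:9]C`. C3-C8 breaks and C9-N6 breaks, so the molecule falls into two fragments. One fragment, `[H]/[N:6]=[NH+:2]/[CH-:3]C`, keeps C3, N2 and N6; it is drawn with a negative formal charge on C3 and a positive one on N2. The other, `C=[C:8]=[CH:9]C`, keeps C8 and C9, and there C9-C8 rises to a double bond beside the methylene double bond that C8 already had. N2-N6 rises to a double bond as well.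

Two bonds are given up and two fragments with cumulated or charged atoms are left. How high is the saddle point between them? And how much does the answer depend on the level that is asked? Before any energy is quoted, its convention has to be fixed: unless something else is named, an energy here is an electronic energy at B3LYP-D3(BJ)/def2-SVP in the gas phase, and a barrier is counted from the minimum at the reactant end of the path. The saddle point and the minima on either side of it were optimised at B3LYP-D3(BJ)/def2-SVP, and the other levels are single points on those geometries.

What do the three levels say of the barrier? The calculation gives this answer for the cleavage of the ring: on the geometries optimised at B3LYP-D3(BJ)/def2-SVP, the saddle point's and those of the minima on both sides, the barrier in electronic energy above the minimum at the reactant end of the path in the gas phase comes to 69.9 kcal/mol at M06-2X/def2-TZVP, 72.2 kcal/mol at ωB97M-V/def2-TZVP and 62.8 kcal/mol at B3LYP-D3(BJ)/def2-SVP.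

What does the step cost between its end points? At the level of the geometries the calculation gives a reaction energy of 53.3 kcal/mol in electronic energy between the minima at the two ends of the path at B3LYP-D3(BJ)/def2-SVP in the gas phase. The next functional gives a reaction energy of 57.3 kcal/mol in electronic energy between the minima at the two ends of the path at M06-2X/def2-TZVP//B3LYP-D3(BJ)/def2-SVP in the gas phase. The third gives a reaction energy of 60.0 kcal/mol in electronic energy between the minima at the two ends of the path at ωB97M-V/def2-TZVP//B3LYP-D3(BJ)/def2-SVP in the gas phase.

How does the barrier move against the level of the geometries? For the one functional, going from B3LYP-D3(BJ)/def2-SVP to M06-2X/def2-TZVP//B3LYP-D3(BJ)/def2-SVP, in electronic energy in the gas phase, raises the barrier, counted from the minimum at the reactant end of the path, by 7.1 kcal/mol. For the other, going from B3LYP-D3(BJ)/def2-SVP to ωB97M-V/def2-TZVP//B3LYP-D3(BJ)/def2-SVP, in electronic energy in the gas phase, raises the barrier, counted from the minimum at the reactant end of the path, by 9.4 kcal/mol.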